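Which bonds change when this ring gives off dihydrogen in `CN1[CH2:7][C:2](Oc2ccccc2)=[C:9](C)[CH2:8]1>>Cn1[cH:7][c:2](Oc2ccccc2)[c:9](C)[cH:8]1.[H][H]`, and how high is the barrier for that step?

Start with the bonds that have to be made and broken. H7-H8 forms, H7-C7 breaks and C8-H8 breaks: one new bond, two lost. The remaining changes sit inside the ring. C7-C2 rises to a double bond, C9-C8 rises to a double bond, and C2-C9 drops to a single bond.

Now walk round the reactant so that these labels have a place. The five-membered ring runs from the nitrogen to C7, on to C2, on to C9, on to C8 and back to the nitrogen. The nitrogen carries a methyl group, C2 carries a phenoxy group through its oxygen, and C9 carries another methyl group. The one double bond of the ring as drawn lies between C2 and C9. C7 and C8 are the two methylene carbons, each joined to the nitrogen, and each has two hydrogens: H7 is one of the pair on C7, H8 one of the pair on C8.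

Read across to the product. C7 and C8 each keep one hydrogen. The two that leave are bonded to each other as dihydrogen, and nothing else leaves the molecule. The ring stays five-membered, with the same nitrogen and the same four carbons, and it now holds two double bonds where the reactant held one. C2 now pairs with C7, and C9 pairs with C8. This is a pyrrole ring, with the phenoxy group still on C2, the methyl group still on C9 and the other methyl group still on the nitrogen. So all six changes belong to the same step, and they involve two hydrogens and four ring carbons.

No structure was relaxed in a solvent: each number there rests on single points at the gas-phase geometries and is set against the gas phase; energies are electronic, at B3LYP-D3(BJ)/def2-SVP, the barrier counted from the minimum at the reactant end of the path; 0.5 kcal/mol or less counts as about the same. The calculation gives this step a barrier of 46.4 kcal/mol in the gas phase. With the conductor-like model, acetonitrile lowers the barrier by 0.9 kcal/mol; toluene lowers it by 0.6 kcal/mol. With SMD, acetonitrile lowers the barrier by 0.7 kcal/mol; toluene lowers it by 0.2 kcal/mol: the second counts as about the same as in the gas phase. The conductor-like model and SMD lie within 0.5 kcal/mol of each other in the barrier, for each solvent. The charges are IAO charges. The named atoms are H7 and H8, the methylene carbons C7 and C8 that hold them, and the ring carbons C2 and C9 that bear the phenoxy and methyl groups: at them H7-C7 breaks, C8-H8 breaks, H7-H8 forms, C7-C2 rises to a double bond, C9-C8 rises to a double bond and C2-C9 drops to a single bond. At the transition state the named atoms bear 0.21 e less charge, signs aside, than at the reactant end of the path. In every 100 steps computed alike whose named atoms bear over 0.10 e less charge, signs aside, at the transition state, acetonitrile in the conductor-like model lowers the barrier in 31, raises it in 34 and leaves it about the same in 35: this step belongs to the 31 with the lower barrier; in SMD acetonitrile lowers this step's barrier.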